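The forecaster saw the drawn reaction, the list of bonds that change, the level and the medium: `FC(F)(F)/[C:7](=[CH:5]\COC[CH:1]=[CH2:8])[CH:3]=[CH2:6]>>FC(F)(F)[C:7]1=[CH:3][CH2:6][CH2:8][C@H:1]2COC[C@@H:5]21`. It saw no energy, no length and no bond order of the calculation.

The structures show the following. In the reactant the double bonds C5-C7 and C3-C6 are joined by the single bond C7-C3, and the trifluoromethyl group stands on C7. From C5 a tether of methylene, oxygen and methylene runs to C1, which carries the terminal double bond C1-C8. Two bonds form, C5-C1 and C6-C8. C7-C3 rises to a double bond, while C5-C7, C3-C6 and C1-C8 drop to single bonds. The product is drawn with a five-membered ring holding the oxygen, fused to a six-membered ring of carbons. The step drawn here, read from left to right, is an intramolecular Diels-Alder reaction. The ring fusion at C5-C1 in the transition state treated here is trans.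

The forecaster reasoned that the alkene, with no activating group, would bring only a modest electronic drive. It thought that the trifluoromethyl group on an internal diene carbon would create no strong match with the alkene. The forecaster concluded that the rate should come mainly from the tether holding the two partners near each other. The short tether was expected to force C5-C1 to form inside a small new ring. In the trans arrangement the tether was expected to stretch across the other new ring at some cost. The forecaster concluded that this cost should add to the barrier. For the geometry, the forecaster reasoned that the ring constraint would keep C5-C1 the shorter of the two forming bonds. The bond C6-C8 between the free termini was expected to be the longer one. Both bonds were expected to be still long at the saddle point, and the forecaster concluded that the transition state would be central.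

From here on the account is the calculation's. Here the level is B3LYP-D3(BJ)/def2-TZVP//B3LYP-D3(BJ)/def2-SVP in the gas phase, energies are told in electronic energy and a barrier is measured from the minimum at the reactant end of the path, save where something else is named. In the calculation, the path runs in one stage. Between the two ends stands a reaction energy that comes to -35.8 kcal/mol in electronic energy between the minima at the two ends of the path at B3LYP-D3(BJ)/def2-TZVP//B3LYP-D3(BJ)/def2-SVP in the gas phase.

Does the surrounding medium move the barrier? The barrier, counted from the reactant at its lowest located minimum, moves by 0.1 kcal/mol on the way from the gas phase into the SMD (solvation model based on density) continuum model of toluene, at B3LYP-D3(BJ)/def2-SVP, in electronic energy: the two values count as about the same. The barrier, counted from the reactant at its lowest located minimum, moves by 0.4 kcal/mol on the way from the gas phase into the SMD (solvation model based on density) continuum model of acetonitrile, at B3LYP-D3(BJ)/def2-SVP, in electronic energy: the two values count as about the same.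

Now the height of the climb. The barrier in electronic energy above the minimum at the reactant end of the path in the gas phase, always with the saddle point and the minima on both sides as optimised at B3LYP-D3(BJ)/def2-SVP, comes to 16.5 kcal/mol at B3LYP-D3(BJ)/def2-SVP, 16.6 kcal/mol at B3LYP-D3(BJ)/6-31G(d), 14.8 kcal/mol at PBE0-D3(BJ)/def2-TZVP, 20.0 kcal/mol at ωB97X-D/def2-SVP and 18.2 kcal/mol at B3LYP-D3(BJ)/def2-TZVP. The blind forecast of 25.0 kcal/mol for the barrier in electronic energy above the minimum at the reactant end of the path at B3LYP-D3(BJ)/def2-TZVP//B3LYP-D3(BJ)/def2-SVP in the gas phase proved 6.8 kcal/mol too high.

The optimised saddle point has C5-C1 at 2.17 Å at the transition state. The forecast of 2.18 Å for C5-C1 proved 0.01 Å too long, which counts as a hit. Between the free termini the same structure has C6-C8 at 2.36 Å. The forecast of 2.38 Å for C6-C8 proved 0.02 Å too long, which counts as a hit. C6-C8 at the transition state, 2.36 Å, is longer than C5-C1, 2.17 Å. The product end of the path has C5-C1 at 1.53 Å at the product end of the path and C6-C8 at 1.54 Å.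

How far have the bonds come? By bond order is meant the Wiberg bond order in the IAO basis, by charge the IAO charge, at B3LYP-D3(BJ)/def2-SVP. The saddle point shows C5-C1 with a bond order of 0.34 at the transition state and C6-C8 with a bond order of 0.32. The bonds drawn double in the reactant appear as C5-C7 with a bond order of 1.45, C3-C6 with a bond order of 1.57 and C1-C8 with a bond order of 1.54. The link drawn single in the reactant appears as C7-C3 with a bond order of 1.32. C5-C1 stands at 35% of its change in bond order, and C6-C8 stands at 32% of its change in bond order. On average the two forming bonds stand at 34% of their change in bond order. The blind forecast that the transition state would be central does not hold: this is an early transition state. On the same geometries the more reliable ωB97M-V/def2-TZVP gives this step a barrier of 21.3 kcal/mol and a reaction energy of -43.8 kcal/mol.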